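`Br[c:3]1[cH:6][cH:7]o[cH:2]1.C/[CH:1]=[CH:8]/[N+](=O)[O-]`

Two new bonds have to be made here: C7-C8 forms and C2-C1 forms. They join the furan `Br[c:3]1[cH:6][cH:7]o[cH:2]1` to the nitroalkene `C/[CH:1]=[CH:8]/[N+](=O)[O-]`. Along with that, C7-C6 drops to a single bond, C3-C2 drops to a single bond, C8-C1 drops to a single bond, and C6-C3 rises to a double bond. Nothing is broken outright. The bromine stays on C3, the methyl group on C1 and the nitro group on C8, and the ring oxygen ends up as the bridge between C2 and C7 in `C[C@@H]1[C@@H]([N+](=O)[O-])[C@H]2C=C(Br)[C@@H]1O2`. At the transition state the reacting atoms form a ring of six atoms, and the approach is endo.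

What I want to know is how high the hill is. And when somebody quotes me a barrier for this saddle point, which barrier is meant? How far apart do the different ways of counting lie?

A convention comes before any energy: the level is ωB97M-V/def2-TZVP//B3LYP-D3(BJ)/def2-SVP in the gas phase and the energies are given in electronic energy, unless something else is named; a barrier is counted from the separated molecules. On that footing the saddle point carries a 16.9 kcal/mol barrier in electronic energy above the separated molecules at ωB97M-V/def2-TZVP//B3LYP-D3(BJ)/def2-SVP in the gas phase.

The next kind of energy includes the zero-point energy. That is the vibrational energy a molecule keeps even at absolute zero, since its bonds never stop trembling. With it included, the computed value is an 18.4 kcal/mol barrier in electronic energy with zero-point energy above the separated molecules at ωB97M-V/def2-TZVP//B3LYP-D3(BJ)/def2-SVP in the gas phase. As for the step to enthalpy, going from electronic energy to enthalpy at B3LYP-D3(BJ)/def2-SVP in the gas phase moves the barrier, counted from the separated molecules, by 0.8 kcal/mol, which counts as about the same.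

What happens on the way to free energy? Here going from electronic energy to free energy (harmonic, 1 atm) at B3LYP-D3(BJ)/def2-SVP in the gas phase raises the barrier, counted from the separated molecules, by 15.1 kcal/mol. The climb then comes out as a 32.0 kcal/mol barrier in free energy (harmonic, 1 atm) above the separated molecules at ωB97M-V/def2-TZVP//B3LYP-D3(BJ)/def2-SVP in the gas phase.

Two choices remain within free energy. One is how the softest vibrations are handled, and with the alternative treatment the calculation finds a 32.5 kcal/mol barrier in free energy (low modes after Grimme, 1 atm) above the separated molecules at ωB97M-V/def2-TZVP//B3LYP-D3(BJ)/def2-SVP in the gas phase. The other is the standard state. Changing it in the harmonic treatment leads to a 30.1 kcal/mol barrier in free energy (harmonic, 1 M) above the separated molecules at ωB97M-V/def2-TZVP//B3LYP-D3(BJ)/def2-SVP in the gas phase. With both choices changed, the same saddle point stands at a 30.7 kcal/mol barrier in free energy (low modes after Grimme, 1 M) above the separated molecules at ωB97M-V/def2-TZVP//B3LYP-D3(BJ)/def2-SVP in the gas phase.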